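What changes in the step `C[N-:2][N+:4](=[CH2:3])/[CH:7]=N/N>>C[N:2](/[CH:7]=N/N)[N:4]=[CH2:3]`, and how high is its barrier?

In the reactant, N2 carries a methyl group and the negative formal charge, and it is singly bonded to N4. N4 carries the positive formal charge and has three neighbours: N2, the methylene end C3 through a double bond, and C7 through a single bond. C7 bears one hydrogen and is double-bonded to an unlabelled nitrogen, and that nitrogen is singly bonded to a terminal amino group. Sorted by what happens to the bonds, this step stands with steps that start from one molecule, from two public data sets, recomputed at one level, in which likewise a carbon-nitrogen bond forms and a carbon-nitrogen bond breaks. The sorting looks at the changing bonds and at which of them share an atom, at nothing beyond in the molecule; the members hold up to 9 non-hydrogen atoms. The reactant is an open chain without a ring, and its two opposite formal charges stand on the neighbouring nitrogens N2 and N4, which leaves the molecule neutral overall. Every atom of the reactant appears in the product, so the step is an isomerisation of a single molecule. The new bond is N2-C7, which forms at the negatively charged nitrogen, and C7-N4 breaks in the same step. C7 and its chain thus pass from one nitrogen of the pair to the other. The product carries no formal charges: N2 now bears the methyl group, N4 and C7, and N4 has two neighbours, N2 and C3.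

Measured from the minimum at the reactant end of the path, the two barriers share one level, B3LYP-D3(BJ)/def2-SVP, which also gave geometries and harmonic frequencies; the gas counts as ideal, 1 atm, 298.15 K; in this class one molecule passes through the saddle point. The Gibbs free energy of activation is the electronic barrier plus the changes in zero-point energy and thermal enthalpy, plus the entropy term, which is minus the temperature times the change in entropy. In electronic energy the barrier is 53.2 kcal/mol, in free energy 51.2 kcal/mol: this step's correction comes to -2.0 kcal/mol. 49 steps counted for the class: a median correction of -1.8 kcal/mol, four in five between -3.2 kcal/mol and -1.0 kcal/mol; this step's correction lies inside that range. With only the electronic barrier of a further step in hand: take off 1.8 kcal/mol, keep 1.4 kcal/mol as margin; at least four of five counted steps lay inside. Tried on this step: 53.2 kcal/mol with 1.8 kcal/mol taken off comes to 51.4 kcal/mol; the calculation gives 51.2 kcal/mol: 0.2 kcal/mol off, inside the margin.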